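Which bonds change in `N#Cc1cccc([C@H:7]2[CH:6]=[CH:5][CH2:2]2)c1>>N#Cc1cccc(/[CH:7]=[CH:6]/[CH:5]=[CH2:2])c1`, and how high is the barrier of this step?

The step drawn here, read from left to right, is an electrocyclic ring opening of a cyclobutene.

C7-C2 is the bond to be broken. The double bonds to be made lie between atoms that are already joined: C7-C6 rises to a double bond, and C5-C2 rises to a double bond. C6-C5, the double bond of the ring, drops to a single bond. No pair of atoms that stands apart in the reactant becomes bonded.

The reactant is a cyclobutene that carries an aryl group. Its four-membered ring runs C7, C6, C5, C2 and back to C7. C7 is the one ring carbon with a substituent: it bears one hydrogen and a benzene ring, and it is a stereocentre as drawn. That benzene ring carries a cyano group meta to C7. The ring carbons C6 and C5 bear one hydrogen each, and C2 is a methylene carbon with two hydrogens. The bond to be broken therefore links the carbon that bears the aryl group to the methylene carbon, and the double bond of the ring stands between these two carbons on the far side of the ring. The benzene ring and its cyano group hold none of the bonds that change.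

The product `[CH2:2]=[CH:5]/[CH:6]=[CH:7]/c1cccc(C#N)c1` is an open chain of the same four carbons, a diene with its aryl group at one end. C7 now bears the aryl group and one hydrogen, with the aryl group trans to C5 across the new double bond. C6 and C5 bear one hydrogen each, and C2 is a methylene end.

B3LYP-D3(BJ)/def2-SVP for energies, geometries and harmonic frequencies alike, an ideal gas at 298.15 K and 1 atm; in this class one molecule passes through the saddle point, and barriers count from the reactant at its lowest located minimum.

Added here are the changes in zero-point energy and thermal enthalpy and the entropy term, which is minus the temperature times the change in entropy.

This reaction's barrier: 27.9 kcal/mol in electronic energy, 26.5 kcal/mol in free energy; the correction is -1.4 kcal/mol.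

Four in five of 208 counted reactions of the class show a correction from -2.5 kcal/mol to -1.3 kcal/mol, median -1.8 kcal/mol; here it lies inside that range.

Taking 1.8 kcal/mol off the electronic barrier of each of these reactions gave the one in free energy to within 0.7 kcal/mol in at least four cases in five: the margin to keep.

Here: 27.9 kcal/mol less 1.8 kcal/mol leaves 26.1 kcal/mol, against 26.5 kcal/mol computed: 0.4 kcal/mol apart, inside the margin.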